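`Br[c:4]1o[cH:9][cH:6][cH:7]1.C1CC1[CH:5]=[O:2]`

A bromine atom sits on C4 of the furan `Br[c:4]1o[cH:9][cH:6][cH:7]1`, directly beside the ring oxygen, and C4 carries no hydrogen. C9, the other carbon beside that oxygen, carries one hydrogen, as do C6 and C7, the two remaining ring carbons. Around the ring, C7 is bonded to C4 and C6 to C9. The second molecule, `C1CC1[CH:5]=[O:2]`, is an aldehyde: its carbonyl carbon C5 carries one hydrogen and a cyclopropyl group, and its carbonyl oxygen O2 carries no substituent. Of the groups in the two molecules, the bromine atom and the cyclopropyl group each stand directly on a reacting atom, C4 and C5 respectively. The furan oxygen bridges C4 and C9.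

The whole change is `Br[c:4]1o[cH:9][cH:6][cH:7]1.C1CC1[CH:5]=[O:2]>>Br[C@@:4]12O[C@@H:9]([CH:6]=[CH:7]1)[C@H:5](C1CC1)[O:2]2`. The aldehyde adds across the two outer carbons of the furan, with its carbon going to C9 and its oxygen to C4: C9-C5 forms and C4-O2 forms in the same step. At the transition state of this exo path, C4, C7, C6, C9, C5 and O2 make up a ring of six atoms. Within that ring, C5-O2 drops to a single bond, C9-C6 and C7-C4 drop to single bonds, and C6-C7 rises to a double bond.

The product `Br[C@@:4]12O[C@@H:9]([CH:6]=[CH:7]1)[C@H:5](C1CC1)[O:2]2` is bicyclic, with C4 and C9 as bridgeheads. Three bridges link them: the former furan oxygen, the alkene pair C6 and C7, and the pair C5 and O2. The bromine atom stays on C4, which now carries two oxygen atoms, the bridging one and O2, together with C7. The cyclopropyl group stays on C5, which keeps its hydrogen and is now bonded to C9 and O2. C9 also keeps its hydrogen. As drawn, C4, C9 and C5 are all stereocentres.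

A card of this reaction's class is counted over 32 reactions that we have computed ourselves, each with a path that joins its two ends; each is, as drawn, a hetero-Diels-Alder reaction of a diene with a heterodienophile; all of them are computed here along the path that takes the exo approach, and pair a furan with an aliphatic aldehyde. A barrier counts from the separated molecules; all energies are electronic, at ωB97M-V/def2-TZVP//B3LYP-D3(BJ)/def2-SVP in the gas phase. Eight of ten barriers of the card lie between 15.7 kcal/mol and 29.3 kcal/mol; the median is 26.4 kcal/mol. With each member left out in turn, the median of the others misses its barrier by 4.7 kcal/mol on the mean and comes within two kcal/mol for 38% of them. For this reaction the estimate, the median of the other members, is 26.3 kcal/mol. Calculated, the barrier is 27.7 kcal/mol. That lies inside the span of the card's middle eight tenths. The estimate missed by 1.4 kcal/mol, too low; that is smaller than the card's mean error of 4.7 kcal/mol. At the saddle point, for C9-C5 the card's middle eight tenths run from 1.82 Å to 1.96 Å, the card's estimate is 1.87 Å, the calculated length 1.86 Å; for C4-O2 the card's middle eight tenths run from 1.90 Å to 2.10 Å, the card's estimate is 2.01 Å, the calculated length 2.01 Å. Judged by how far the bond changes have come, the transition state is central.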